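The azide `N#CC[N:1]=[N+:6]=[N-:2]` carries a cyanomethyl group on N1, with a methylene carbon between N1 and the cyano group. N6 stands in the middle of the chain with a formal positive charge, and the terminal nitrogen N2 bears a formal negative charge and no substituent. The alkene `[CH2:8]=[CH:4]COC` has a methoxymethyl group on C4, with the ether oxygen one carbon removed from the double bond, and C8 is a bare methylene end.

Each end of the azide can bond to each end of the alkene, and this opens a fork with two paths. Both paths form two bonds, and in both C4-C8 drops to a single bond and N1-N6 drops to a single bond. The path called substituted carbon at terminal nitrogen, `N#CC[N:1]=[N+:6]=[N-:2].COC[CH:4]=[CH2:8]>>COC[C@@H:4]1[N:2]=[N:6][N:1](CC#N)[CH2:8]1`, forms N1-C8 and N2-C4, and its product is `COC[C@H:4]1[CH2:8][N:1](CC#N)[N:6]=[N:2]1`. In that ring C8 stands between N1 and C4. The path called substituted carbon at substituted nitrogen, `N#CC[N:1]=[N+:6]=[N-:2].COC[CH:4]=[CH2:8]>>COC[C@H:4]1[N:1](CC#N)[N:6]=[N:2][CH2:8]1`, forms N1-C4 and N2-C8, and its product is `COC[C@@H:4]1[CH2:8][N:2]=[N:6][N:1]1CC#N`. In that ring N1 and C4 are bonded neighbours, each with its substituent. The same atoms react on both paths, and the pairing of the ends is all that differs.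

The alkene should be close to neutral because the ether oxygen could not conjugate with the double bond. The forecaster mistakenly reasoned that the cyanomethyl group would make N1 the electrophilic end of the azide and that N2 would be the nucleophilic end, whereas in an azide the substituted nitrogen is the nucleophilic end and the terminal nitrogen the electrophilic one. The forecaster thought that C8 would be the more electron-rich carbon, so, on its mistaken view of the azide, N1 should pair with C8 and N2 with C4. The forecaster argued that the rival pairing would bring both substituents to one forming bond, N1-C4. The forecaster judged that neither influence would be large, and it expected that the two barriers would lie close together. The forecaster expected that the substituted carbon at terminal nitrogen path would win.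

What follows is electronic energy at ωB97M-V/def2-TZVP on geometries from B3LYP-D3(BJ)/def2-SVP in the gas phase wherever nothing else is named, with each barrier counted from the separated molecules. The blind forecast that the substituted carbon at terminal nitrogen path would have the lower barrier does not hold: the barrier in electronic energy above the separated molecules at ωB97M-V/def2-TZVP//B3LYP-D3(BJ)/def2-SVP in the gas phase on the substituted carbon at terminal nitrogen path, 17.5 kcal/mol, is higher than that on the substituted carbon at substituted nitrogen path, 13.7 kcal/mol. On the size of the gap, the blind forecast of 1.3 kcal/mol for the gap by which the substituted carbon at terminal nitrogen path would lie below the other, both barriers taken in electronic energy above the separated molecules at ωB97M-V/def2-TZVP//B3LYP-D3(BJ)/def2-SVP in the gas phase, came out 5.1 kcal/mol too large. Set side by side, the barrier in electronic energy above the separated molecules at ωB97M-V/def2-TZVP//B3LYP-D3(BJ)/def2-SVP in the gas phase of the substituted carbon at substituted nitrogen path lies 3.8 kcal/mol below that of the substituted carbon at terminal nitrogen path. The substituted carbon at substituted nitrogen path is favoured over the substituted carbon at terminal nitrogen path, of the paths computed.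

Now to the two saddle points, where N1, N6, N2, C4 and C8 form a ring of five atoms. The bond orders are of Wiberg's kind, in the IAO basis and the charges are IAO charges, at B3LYP-D3(BJ)/def2-SVP. The transition state is early in both paths. Each saddle point has two forming bonds to compare. On the path that pairs N1 with C8, N1-C8 at the transition state of the substituted carbon at terminal nitrogen path, 2.18 Å, and N2-C4, 2.17 Å, are about the same. On the path that pairs N1 with C4, N2-C8 at the transition state of the substituted carbon at substituted nitrogen path, 2.14 Å, is shorter than N1-C4, 2.19 Å.

The azide ends come next, then the alkene carbons. The two paths are about the same in the charge on N1 and the charge on N2, all at the transition state. The path that pairs N1 with C8 has C8 with a charge of -0.25 e at the transition state of the substituted carbon at terminal nitrogen path and C4 with a charge of -0.15 e. The path that pairs N1 with C4 has C8 with a charge of -0.30 e at the transition state of the substituted carbon at substituted nitrogen path and C4 with a charge of -0.08 e.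

One question remains, that of the closed rings. For the two products, the reaction energy in electronic energy between the separate, relaxed molecules of the two sides at ωB97M-V/def2-TZVP//B3LYP-D3(BJ)/def2-SVP in the gas phase on the substituted carbon at terminal nitrogen path, -36.0 kcal/mol, and that on the substituted carbon at substituted nitrogen path, -36.8 kcal/mol, are about the same. For comparison, the barrier in electronic energy above the separated molecules at B3LYP-D3(BJ)/def2-SVP in the gas phase on the substituted carbon at substituted nitrogen path, 6.6 kcal/mol, is lower than that on the substituted carbon at terminal nitrogen path, 11.6 kcal/mol.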